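Two new bonds have to be made in `CCC[C:9]#[N+:8][S-:5].c1coc([CH:3]=[CH2:7])c1>>CCC[C:9]1=[N:8][S:5][CH2:7][C@H:3]1c1ccco1`: C9-C3 and S5-C7. Nothing is broken outright, but C9-N8 drops to a double bond and C3-C7 drops to a single bond. As drawn, from left to right, this step is a 1,3-dipolar cycloaddition of a nitrile sulfide to an alkene. Partner A is `CCC[C:9]#[N+:8][S-:5]`, which bears S5, N8 and C9, and partner B is `[CH2:7]=[CH:3]c1ccco1`, which bears C3 and C7.

Look at what sits on the reacting atoms. In partner A, C9 carries a propyl chain, while S5 is bound to N8 alone and bears the formal negative charge, with the formal positive charge on N8. In partner B, C3 carries the furan ring and C7 is a bare methylene end. The product is a five-membered ring with sulfur and nitrogen side by side. A synthetic chemist has a few plain questions here. How close have the reacting atoms come at the top of the path? Does one new bond run ahead of the other? Which partner gives electrons, and what does it cost to bend each one into shape?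

The optimised transition state has lengths of 2.25 Å for C9-C3 and 2.59 Å for S5-C7 at the transition state. The finished ring has a C9-C3 distance of 1.54 Å at the product end of the path and an S5-C7 distance of 1.85 Å. To judge progress, by bond order is meant the Wiberg bond order in the IAO basis, by charge the IAO charge, at B3LYP-D3(BJ)/def2-SVP. The new bonds show C9-C3 with a bond order of 0.28 at the transition state and S5-C7 with a bond order of 0.33, and the old ones show C9-N8 with a bond order of 2.19 and C3-C7 with a bond order of 1.55. How far has each new bond come? C9-C3 has covered 30% of the way to its product bond order, and S5-C7 has covered 34% of the way to its product bond order. Comparing the two, at the transition state, S5-C7 and C9-C3 are about equally far along. Is there an intermediate to worry about on the way? In the calculation, the path runs in one stage. Where does the top of the path lie between reactants and product? On average the two forming bonds stand at 32% of their change in bond order at the transition state, and this is an early transition state.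

Now for the electrons. Partner A has given up 0.07 e of charge at the transition state, and partner B has taken up 0.07 e of charge at the transition state. The frontier orbitals speak to the same question: the gap from the HOMO of partner A to the LUMO of partner B at B3LYP-D3(BJ)/def2-SVP, 4.7 eV, is smaller than the gap from the HOMO of partner B to the LUMO of partner A at B3LYP-D3(BJ)/def2-SVP, 5.6 eV.

Next come the energies, and here energies are given in enthalpy at ωB97M-V/def2-TZVP//B3LYP-D3(BJ)/def2-SVP in the gas phase, unless something else is named, and a barrier is counted from the separated molecules. What does the bending cost? Here the electronic distortion energy of partner B at B3LYP-D3(BJ)/def2-SVP in the gas phase, 7.0 kcal/mol, is smaller than that of partner A, 16.5 kcal/mol. Set against that cost is an electronic interaction energy of -20.5 kcal/mol between the two distorted partners at the transition state at B3LYP-D3(BJ)/def2-SVP in the gas phase.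

How high is the barrier, then? The calculation puts it at a barrier of 7.6 kcal/mol in enthalpy above the separated molecules at ωB97M-V/def2-TZVP//B3LYP-D3(BJ)/def2-SVP in the gas phase. Where does the step end? The ring closes with a reaction energy of -44.5 kcal/mol in enthalpy between the separate, relaxed molecules of the two sides at ωB97M-V/def2-TZVP//B3LYP-D3(BJ)/def2-SVP in the gas phase.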